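Bonds to make and break, by label, in `Br[CH2:8][C:6]([CH:7]=[N+:1]=[N-:2])=[O:3]>>[N:2]#[N:1].Br[CH2:8][CH:7]=[C:6]=[O:3]`: C8-C7 forms, C8-C6 breaks, C7-N1 breaks. That makes one new bond and two lost ones, all in the same step.

Note to self, start with the left side. The reactant is a diazo ketone carrying a bromomethyl group. C6 is the carbonyl carbon, drawn double to O3, and it has two carbon neighbours, C7 and C8. C7 bears one hydrogen and is drawn double to N1, and N1 is drawn double to N2. N1 carries the formal plus charge, N2 the formal minus. C8 is the methylene carbon and holds the bromine.

Now read across the arrow. The carbon chain stays three atoms long, but the atoms come in a new order. On the left C6 is the middle atom, bonded to both C7 and C8. On the right C7 is the middle atom, bonded to both C6 and C8. So C8 swaps its partner, from C6 to C7, and takes its bromine and two hydrogens with it. C7 keeps its hydrogen.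

The nitrogen end is simple. With C7-N1 gone, N1 and N2 leave as dinitrogen, and N1-N2 rises to a triple bond. C6-C7 rises to a double bond. C6 now has just two neighbours, C7 and O3, with a double bond to each, and that makes the organic product a ketene. One molecule goes in, two neutral molecules come out, and the formal charges on N1 and N2 are gone.

So what does it cost to bring C8 across from C6 to C7 while N1 departs from C7 in the same step?

Energies are electronic, at B3LYP-D3(BJ)/def2-SVP; the barrier is counted from the minimum at the reactant end of the path; each number in a solvent rests on single points at the gas-phase geometries and is set against the gas phase; 0.5 kcal/mol or less counts as about the same. The calculation finds a barrier of 46.7 kcal/mol in the gas phase for this step. For acetonitrile, the conductor-like model lowers the barrier by 1.7 kcal/mol; SMD lowers it by 1.1 kcal/mol. For toluene, the conductor-like model lowers the barrier by 0.9 kcal/mol; SMD raises it by 0.2 kcal/mol: the second counts as about the same as in the gas phase. Of the two solvents in the conductor-like model, acetonitrile gives the lower barrier, by 0.8 kcal/mol. Charges are IAO charges. The labelled atoms are C8, the methylene carbon with the bromine, C6, the carbonyl carbon, O3, its oxygen, C7, the diazo carbon, and N1 and N2, the diazo nitrogens; at them C8-C7 forms, C8-C6 breaks, C7-N1 breaks, C6-C7 rises to a double bond and N1-N2 rises to a triple bond. At the transition state the labelled atoms bear 0.32 e less charge, signs aside, than at the reactant end of the path. Take 100 steps computed alike whose labelled atoms bear over 0.10 e less charge, signs aside, at the transition state: acetonitrile in the conductor-like model lowers the barrier in 31 of them, leaves it about the same in 37 and raises it in 32; this step is among the 31 with the lower barrier; in SMD acetonitrile lowers this step's barrier. This step's gas-phase barrier is better taken from ωB97M-V/def2-TZVP, which on the same geometries gives 36.3 kcal/mol.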